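The forecaster thought at once of a carbene insertion run backwards. Look at `CCC[CH:9]1C[O:5][CH2:3]1` with me. It is a four-membered ring holding one oxygen, O5, with a propyl group on C9. C3 sits between O5 and C9 and carries H3. In the product `CCC[CH2:9]C[O+:5]=[CH-:3]` the ring is open. Which bonds have to change? C3-H3 breaks, C9-C3 breaks, and C9-H3 forms, and C3 ends with only O5 as its heavy-atom neighbour.

How did the reasoning go from there? The forecaster reasoned that an insertion of this kind costs almost nothing (a mistake, since oxygen-stabilised carbenes like this product face substantial barriers to C-H insertion) and releases much energy. The forward direction should therefore be a steep climb. From that steep climb the forecaster inferred that the transition state would be late and would look like the product. Two things were thought to ease the cost. The forecaster argued that opening the small ring would give energy back as C9-C3 stretches. It reasoned that the lone pair on O5 would support the carbon left short of electrons. The propyl group on C9 was expected to give no special help. Weighing these, the forecaster concluded that the barrier should lie somewhat below the price of cleaving a carbon-carbon bond outright. For the geometry, a late saddle point would mean a C9-C3 bond already largely gone. The forecaster pictured H3 about midway in its transfer, and it thought that the old bond to C3 would be clearly stretched.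

Now to the calculation, and you start with the geometry. Where do the two breaking bonds begin? The optimised reactant has C9-C3 at 1.55 Å at the reactant end of the path and C3-H3 at 1.10 Å. At the saddle point you find C9-C3 at 2.12 Å at the transition state. On this distance, the forecast of 2.25 Å for C9-C3 is 0.13 Å longer than the calculated value and counts as a hit. And the hydrogen? The same structure shows C3-H3 at 1.28 Å. The forecast of 1.45 Å for C3-H3 is 0.17 Å longer than the calculated value. On the other side of H3 stands C9-H3 at 1.33 Å.

How high is the climb? One convention before the number: unless something else is named, an energy here is an electronic energy at B3LYP-D3(BJ)/def2-SVP in the gas phase, and a barrier is counted from the minimum at the reactant end of the path. The computed path has a barrier in electronic energy above the minimum at the reactant end of the path at B3LYP-D3(BJ)/def2-SVP in the gas phase that comes to 84.4 kcal/mol. For the height, then, the blind forecast of 76.0 kcal/mol for the barrier in electronic energy above the minimum at the reactant end of the path at B3LYP-D3(BJ)/def2-SVP in the gas phase lies 8.4 kcal/mol under the calculated value. The other end of the path lies at a 46.8 kcal/mol reaction energy in electronic energy between the minima at the two ends of the path at B3LYP-D3(BJ)/def2-SVP in the gas phase.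

How far have the bonds come at the top? A word on the measure: bond orders are Wiberg bond orders in the IAO basis and charges are IAO charges. In these terms C9-C3 has covered 47% of the way to its product bond order at the transition state, and C3-H3 has covered 46% of the way to its product bond order. For the new bond, C9-H3 has covered 44% of the way to its product bond order. On average the three forming and breaking bonds stand at 46% of their change in bond order. That brings you to the position of the saddle point along the path: the blind forecast that the transition state would be late does not hold: this is a central transition state.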